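`C/[CH:2]=[N+:6](/C)[O-:5].C[C:3](C(F)(F)F)=[CH2:1]>>C[C@H:2]1[N:6](C)[O:5][CH2:1][C@@:3]1(C)C(F)(F)F`

`C/[CH:2]=[N+:6](/C)[O-:5].CO[C:3](C)=[CH2:1]>>CO[C@@:3]1(C)[C@@H:2](C)[N:6](C)[O:5][CH2:1]1`

The two reactions drawn here belong to one class: read from left to right, each is a 1,3-dipolar cycloaddition of a nitrone to an alkene.

Single change between the two structures: C3 carries a trifluoromethyl group in the trifluoromethyl member and a methoxy group in the methoxy member. Everything else drawn is shared. The nitrone is the same molecule in both: C2 holds a methyl group and a hydrogen and is double-bonded to N6, N6 holds a methyl group and the formal positive charge, and O5 holds the formal negative charge. In the alkene, C1 is the methylene end, double-bonded to C3, and C3 also holds a methyl group beside the varied group. Two bonds form in each member: C2-C3 and O5-C1. No link between atoms breaks in the drawing; C2-N6 drops to a single bond, and so does C3-C1. The varied group stands directly on C3, an atom that gains a bond. Products: each is an isoxazolidine, a saturated ring of five atoms running O5, N6, C2, C3, C1, with the formal charges gone. Methyl groups stay on N6 and C2, and C3 is a ring carbon holding a methyl group and the varied group. C2 and C3 are stereocentres.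

The two barriers have the same kind of zero: the separated molecules; which barrier is the lower is said only for gaps over 1.0 kcal/mol; the energies at both levels rest on the geometries optimised at B3LYP-D3(BJ)/def2-SVP; all barriers here are electronic energies in the gas phase.

At B3LYP-D3(BJ)/def2-SVP, the trifluoromethyl member has a barrier of 11.0 kcal/mol and the methoxy member one of 20.3 kcal/mol; between the two lies a gap of 9.3 kcal/mol, the trifluoromethyl member being the lower.

At ωB97M-V/def2-TZVP one finds a barrier of 17.4 kcal/mol for the trifluoromethyl member and of 27.0 kcal/mol for the methoxy member: the trifluoromethyl member has the lower barrier, by 9.6 kcal/mol.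

With the change of level the trifluoromethyl member's barrier moves by +6.4 kcal/mol and the methoxy member's by +6.7 kcal/mol; with its sign, as the methoxy member's barrier less the trifluoromethyl member's, the gap reads +9.3 kcal/mol and then +9.6 kcal/mol: a move of 0.3 kcal/mol.

Among 340 counted pairs that 432 reactions of the class form, the sizes of the moves have these medians: 5.3 kcal/mol for a barrier, 0.6 kcal/mol for a gap; for eight of ten gaps the move is 1.0 kcal/mol or less; of the 249 pairs with a called gap at B3LYP-D3(BJ)/def2-SVP the order is the same at ωB97M-V/def2-TZVP for 214, the other way round for 1 and too close to call for 34; this pair is among those counted.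

With a further pair of the class in view, the gap at B3LYP-D3(BJ)/def2-SVP carries over to ωB97M-V/def2-TZVP as it is, within 1.0 kcal/mol in eight cases of ten; a single barrier is another matter: its median move, 5.3 kcal/mol, is at least twice the gap's, 0.6 kcal/mol; what is counted is what the change of level does to a pair's gap, not the error of either level.

This pair's gap moves by 0.3 kcal/mol, within the allowance of 1.0 kcal/mol; the pair's order holds: the trifluoromethyl member has the lower barrier at B3LYP-D3(BJ)/def2-SVP and at ωB97M-V/def2-TZVP.

How often such an estimate holds was counted on some computed cases of the class; for further cases it may hold less often.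

Each member's transition state is the endo one; the exo paths are not compared here. Endo and exo go by the alkene's methyl group here, and not by its trifluoromethyl or ether group.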